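`c1ccc([N+:3](=[CH2:7])[O-:9])cc1.C[C:6]#[C:4]Br`

A phenyl ring sits on N3 of the nitrone, two hydrogens sit on C7, and O9 carries no group beyond N3; across the triple bond of the alkyne, a methyl group sits on C6 and a bromine atom on C4: `c1ccc([N+:3](=[CH2:7])[O-:9])cc1.C[C:6]#[C:4]Br>>C[C:6]1=[C:4](Br)[CH2:7][N:3](c2ccccc2)[O:9]1`.

As drawn, from left to right, this step is a 1,3-dipolar cycloaddition of a nitrone to an alkyne.

What does each molecule bring to the reaction? The nitrone brings three atoms in a row: C7, N3 and O9. C7 is a methylene end, double-bonded to N3. N3 carries the formal positive charge and O9 the formal negative charge. None of the atoms of the phenyl ring is labelled, and none of its bonds stands among those that change. The alkyne brings two atoms, C4 and C6, joined by a triple bond, and it carries no formal charge.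

Which end meets which end? As drawn, the methylene end C7 bonds to C4, the carbon that bears bromine. O9 bonds to C6, the carbon that bears the methyl group.

Which bonds are new? Two bonds form: C7-C4 and O9-C6.

What becomes of the bonds already there? C7-N3 drops to a single bond. C4-C6 drops from a triple bond to a double bond. Both sides draw N3-O9 as a single bond, and the formal charges on N3 and O9 are absent from the product.

What stands at the end? The two new bonds close a neutral five-membered ring with nitrogen and oxygen as neighbours in it. The ring's one double bond, C4-C6, carries the bromine on C4 and the methyl group on C6, and the phenyl ring stays on N3.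

Both barriers count from the separated molecules, at B3LYP-D3(BJ)/def2-SVP in the gas phase, with geometries and harmonic frequencies of that level; in this class two molecules meet at the saddle point.

Added here is the change in zero-point energy, the energy that a molecule's vibrations keep even at absolute zero.

This reaction's barrier: 4.5 kcal/mol in electronic energy, 5.6 kcal/mol with zero-point energy; the correction is +1.1 kcal/mol.

Over 203 counted reactions of the class: a median of +1.1 kcal/mol, +0.8 kcal/mol to +1.4 kcal/mol for four in five.

Adding 1.1 kcal/mol to the electronic barrier of each of these reactions gave the one with zero-point energy to within 0.3 kcal/mol in at least four cases in five: the margin to keep.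

4.5 kcal/mol plus 1.1 kcal/mol makes 5.6 kcal/mol; computed: 5.6 kcal/mol; the gap, 0.0 kcal/mol, lies inside the margin.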